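In `NC(=O)[N:7]1C[CH2:5]1>>NC(=O)[NH+:7]1C[CH-:5]1` the groups at the reacting atoms can be read straight off the left side: a carboxamide group sits on N7, its carbonyl carbon bearing a double-bonded oxygen and an amino group, and C5, directly bonded to N7, carries two hydrogens, of which H5 is one. What changes in this step is this: a hydrogen-nitrogen bond forms and a carbon-hydrogen bond breaks; the class of this step holds steps that start from one molecule, taken from two public data sets and computed anew, that share one pattern of such changes with it. For the class it counts which bonds change and which of them share an atom, nothing else in the molecule; no member has more than 9 non-hydrogen atoms.

What is the starting molecule? It is an aziridine: a three-membered ring of N7, C5 and one further methylene carbon, with the carboxamide group on the ring nitrogen. As drawn, N7 has three bonds, to C5, to that methylene carbon and to the carbonyl carbon; it carries no hydrogen and no formal charge. C5 has four bonds, to N7, to the same methylene carbon and to its two hydrogens, and it also carries no formal charge.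

Which bonds change, and between which atoms? C5-H5 breaks and N7-H5 forms, in the same step. H5 is the one atom that changes its partner, and its old and new partners, C5 and N7, are neighbours in the ring.

What is new in the product? N7 now bears the former H5 as its fourth bond, with a formal positive charge. C5, left with one hydrogen, bears a formal negative charge. These two opposite charges stand on adjacent atoms of a molecule that is neutral overall.

The two barriers are taken from the minimum at the reactant end of the path; one level serves throughout, B3LYP-D3(BJ)/def2-SVP, for geometries and harmonic frequencies too; free energies are for an ideal gas at 1 atm, 298.15 K; in this class one molecule passes through the saddle point. From electronic to Gibbs free energy a barrier adds three changes: zero-point energy, thermal enthalpy, and entropy times minus the temperature. In electronic energy the barrier is 70.0 kcal/mol, in free energy 66.6 kcal/mol: this step's correction comes to -3.4 kcal/mol. 197 steps counted for the class: a median correction of -3.7 kcal/mol, four in five between -4.4 kcal/mol and -3.0 kcal/mol; this step's correction lies inside that range. Taking 3.7 kcal/mol off the electronic barrier of each of these steps gave the one in free energy to within 0.7 kcal/mol in at least four cases in five: the margin to keep. Tried on this step: 70.0 kcal/mol with 3.7 kcal/mol taken off comes to 66.3 kcal/mol; the calculation gives 66.6 kcal/mol: 0.3 kcal/mol off, inside the margin.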